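What does the step `C(N(c1nc(-c2ncccc2)nc([c:1]1)O)C(C)=O)[CH:7]=[CH2:8]>>N1(C[C@H:7]([CH2:8])[c:1]2c(O)nc(nc21)-c1ccccn1)C(=O)C` require, and how high is its barrier?

C7-C1 forms, C8-C7 falls to a single bond, and the drawn structures show no bond that breaks. What happens here is an attack of an aryl radical on an allyl group that closes a five-membered ring. C1 is the ring carbon that bears the radical in the reactant. Its neighbours in the ring are the carbon with the hydroxyl group and the carbon with the amide nitrogen. That nitrogen carries an acetyl group and the allyl group, whose methylene carbon links it to C7. C8 is the terminal carbon of the allyl group. The pyridine ring stands on the carbon between the two ring nitrogens, and it is bonded to neither C1 nor C7. In the product, the new ring holds C1, C7, the methylene carbon, the amide nitrogen and the ring carbon bonded to that nitrogen, and C8 is a radical methylene group on C7.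

How far apart are C7 and C1 at the transition state, and how much has C8-C7 stretched there? For the new bond, the computation finds C7-C1 measuring 2.42 Å at the saddle and C7-C1 measuring 1.51 Å at the path's end. For the other bond, the optimised structures have C8-C7 of length 1.32 Å at the start of the path, C8-C7 measuring 1.34 Å at the transition state and C8-C7 measuring 1.49 Å at the product end of the path.

How high is the transition state, and where does the step finish? For the energies, the zero is the minimum at the start of the path, in gas-phase free energy (low modes after Grimme, 1 atm and 298 K). Behind coordinates and energies stands OrbMol v2 (a neural network potential). The ring closure has a barrier that comes to 1.8 kcal/mol. The step as a whole carries a reaction energy of -37.7 kcal/mol from one end of the path to the other. One starting conformer underlies the barrier. The potential was trained to match ωB97M-V/def2-TZVPD.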